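`COc1ccccc1[C:5]1([C:7](=[O:3])[N-:9][Br:6])CCC1`

C5-N9 has to form, and C5-C7 and N9-Br6 have to break, in the reaction `COc1ccccc1[C:5]1([C:7](=[O:3])[N-:9][Br:6])CCC1>>COc1ccccc1[C:5]1([N:9]=[C:7]=[O:3])CCC1.[Br-:6]`. As drawn, from left to right, this step is a Hofmann rearrangement of an N-haloamide anion to an isocyanate and a halide ion.

The reactant holds a ring of four carbon atoms and a benzene ring with a methoxy group on it. C5 is a member of the carbon ring, and it carries the benzene ring and C7. C7 is a carbonyl carbon with O3 and N9 on it; N9 bears the formal negative charge and Br6. In the product, N9 stands on C5, and C7 sits between N9 and O3, joined to each by a double bond. Br6 has gone off as the bromide ion. C5 keeps the benzene ring and the carbon ring on both sides of the arrow.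

Energies and bond orders come next, and their terms need fixing. Energies are given in electronic energy at B3LYP-D3(BJ)/ma-def2-SVP (with p functions on hydrogen) in a conductor-like polarizable continuum model of water and a barrier is counted from the minimum at the reactant end of the path, unless something else is named; the geometries were optimised in that medium too. Bond orders are Wiberg bond orders in the IAO basis and charges are IAO charges. The atoms to watch along the path are C5, C7, N9 and Br6. 3% of the way along the stretch of the path in which the bonds change, the electronic energy at B3LYP-D3(BJ)/ma-def2-SVP (with p functions on hydrogen) in a conductor-like polarizable continuum model of water lies 5.1 kcal/mol above the minimum at the reactant end of the path; C5-N9 measures 2.40 Å (bond order 0.04), C5-C7 measures 1.61 Å (0.83), N9-Br6 measures 2.15 Å (0.81).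

Where does the transition state lie? The transition state lies at 32% of the stretch of the path in which the bonds change. In the calculation, the climb to this saddle point amounts to a barrier of 12.5 kcal/mol in electronic energy above the minimum at the reactant end of the path at B3LYP-D3(BJ)/ma-def2-SVP (with p functions on hydrogen) in a conductor-like polarizable continuum model of water, and beside it stands a barrier of 18.6 kcal/mol in electronic energy above the minimum at the reactant end of the path at ωB97M-V/def2-TZVP//B3LYP-D3(BJ)/ma-def2-SVP (with p functions on hydrogen) in a conductor-like polarizable continuum model of water.

What do C5-N9, C5-C7 and N9-Br6 look like at the saddle point? 32% of the way along the stretch of the path in which the bonds change, the electronic energy at B3LYP-D3(BJ)/ma-def2-SVP (with p functions on hydrogen) in a conductor-like polarizable continuum model of water lies 12.5 kcal/mol above the minimum at the reactant end of the path; C5-N9 measures 2.24 Å (bond order 0.19), C5-C7 measures 1.81 Å (0.52), N9-Br6 measures 2.51 Å (0.35).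

How far have the bond changes come there? Judged by how far the bond changes have come at the transition state, 40% on average (under 40% early, over 60% late), the transition state is central; the per cent of the stretch says where it lies on the way, which is another measure.

And how does N9-Br6 stand against C5-N9 and C5-C7 at the transition state? N9-Br6 is further along than C5-N9 at the transition state, and at the transition state, N9-Br6 is further along than C5-C7.

Do the bonds change together or one after the other? Along the path N9-Br6 changes before C5-N9, and along the path C5-C7 changes before C5-N9. C5-N9 reaches half of its change at 62% of the stretch of the path in which the bonds change, C5-C7 reaches half of its change at 36% of that stretch, and N9-Br6 reaches half of its change at 28% of that stretch. The path runs in one stage.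

Beyond the saddle point, look at C5-N9, with C5-C7 and N9-Br6 beside it. 97% of the way along the stretch of the path in which the bonds change, the electronic energy at B3LYP-D3(BJ)/ma-def2-SVP (with p functions on hydrogen) in a conductor-like polarizable continuum model of water lies 29.0 kcal/mol below the minimum at the reactant end of the path; C5-N9 measures 1.53 Å (bond order 0.84), C5-C7 measures 2.20 Å (0.05), N9-Br6 measures 3.24 Å (0.01). From the point at 97% of that stretch the energy has 18.4 kcal/mol yet to fall to the minimum at the product end of the path. The calculation gives a -47.4 kcal/mol reaction energy in electronic energy between the minima at the two ends of the path at B3LYP-D3(BJ)/ma-def2-SVP (with p functions on hydrogen) in a conductor-like polarizable continuum model of water.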